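Which bonds have to be made and broken in `C[CH:5]=[N+:1]=[N-:9].NC(=O)[CH:6]=[CH2:8]>>C[C@H:5]1[N:1]=[N:9][CH2:8][C@H:6]1C(N)=O`? Two bonds form: C5-C6 and N9-C8. No bond comes apart as drawn. C5-N1 drops to a single bond, and C6-C8 drops to a single bond. N1-N9 is drawn as a double bond on both sides of the arrow.

Which atoms are these on the left side? In `C[CH:5]=[N+:1]=[N-:9]`, C5 is the diazo carbon, carrying the methyl group and one hydrogen. N1 is the central nitrogen with the formal plus charge, and N9 is the terminal nitrogen with the formal minus charge. In `NC(=O)[CH:6]=[CH2:8]`, C6 carries the amide group and one hydrogen, and C8 is the methylene end of the double bond.

Which end meets which? C5 bonds to C6, the carbon with the amide group, and the terminal nitrogen N9 bonds to the methylene carbon C8. C5 and N9 are the two ends of the diazo unit, and C6 and C8 are the two ends of the alkene, so a ring closes.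

What does the product look like? `C[C@H:5]1[N:1]=[N:9][CH2:8][C@H:6]1C(N)=O` is a five-membered ring, read round as C5, N1, N9, C8, C6. The methyl group stays on C5 and the amide group stays on C6, so these two groups stand on neighbouring ring atoms. C8 is now a ring methylene bonded to N9 and C6. The formal charges of the diazo unit are gone from the drawing, and C5 and C6 are both drawn as stereocentres.

What stands between the two sides? The calculation links them through one saddle point. There the reacting atoms C5, N1, N9, C8 and C6 form a ring of five atoms, and the amide carbonyl group is s-trans to the reacting C6-C8 double bond.

How high is that saddle point?

Each number in a solvent rests on single points at the gas-phase geometries, in electronic energy at B3LYP-D3(BJ)/def2-SVP, and is set against the gas phase; the barrier is counted from the complex of the two partners; up to 0.5 kcal/mol counts as about the same. The calculation finds a barrier of 13.5 kcal/mol in the gas phase.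

In acetonitrile the conductor-like model lowers the barrier by 1.0 kcal/mol and SMD lowers it by 1.0 kcal/mol. In toluene the conductor-like model lowers the barrier by 0.5 kcal/mol and SMD lowers it by 0.2 kcal/mol: both count as about the same as in the gas phase. Between the two solvents in the conductor-like model the barrier differs by 0.5 kcal/mol, which counts as about the same.

By charge is meant the IAO charge. The labelled atoms are, as drawn, the diazo carbon C5, the nitrogens N1 and N9 and the alkene carbons C6 and C8, and the bonds that change at them are C5-C6, N9-C8, C5-N1, C6-C8 and N1-N9; the last is drawn as a double bond on both sides and changes only in its computed bond order. At the transition state the labelled atoms bear 0.23 e less charge, signs aside, than at the reactant end of the path. Of every 100 steps computed alike whose labelled atoms bear over 0.10 e less charge, signs aside, at the transition state, acetonitrile in the conductor-like model lowers the barrier in 31, leaves it about the same in 36 and raises it in 33: this step is one of the 31 with the lower barrier; in SMD acetonitrile lowers this step's barrier.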